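`[CuH:3]<-1<-2(<-[P](C(C)C)(CC[P]2(C(C)C)C(C)C)C(C)C)<-[CH2:4]=[CH:1]1CCSc1c2cnn(c2ncn1)Cc1ccc(Cl)cc1`

Our organic partner is an alkene at the end of a chain, held side-on on Cu3 through C1 and C4. C4 is the end carbon and carries two hydrogens, while C1 carries the chain. The chain ends in a sulfur atom on a fused ring system, a six-membered ring joined to a five-membered ring, with several ring nitrogens and a chlorobenzyl group on one of them. Here is the step we want to think through: `[CuH:3]<-1<-2(<-[P](C(C)C)(CC[P]2(C(C)C)C(C)C)C(C)C)<-[CH2:4]=[CH:1]1CCSc1c2cnn(c2ncn1)Cc1ccc(Cl)cc1>>[Cu:3]<-1([CH2:4][CH2:1]CCSc2ncnc3n(Cc4ccc(Cl)cc4)ncc32)<-[P](CC[P]1(C(C)C)C(C)C)(C(C)C)C(C)C`. The step is the shift of a hydride from copper to the inner carbon of a bound alkene. In the drawing C1-H3 forms, and Cu3-H3 and Cu3-C1 break. In the starting complex Cu3 holds bis(diisopropylphosphino)ethane. Its phosphorus atoms form a five-membered ring with Cu3, and H3 sits on the same copper as the hydride. C4 keeps its bond to Cu3 in both drawings, and after the step Cu3 holds the chain as an alkyl group through C4.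

The drawing leaves us some questions. Which alkene carbon takes H3? The drawing set the direction of addition, the calculation did not find it, and the direction with Cu3 on C1 is not told here. Does the hydride have another target on this molecule? Whether the hydride would take another group of the molecule first was not examined. Let us now say what we are working from. The neural network potential OrbMol v2 yielded the structures and energies; the potential was trained to reproduce ωB97M-V/def2-TZVPD, and geometries and energies carry a correction from a small network, which learned at that level from related steps but from none that leave copper on the end carbon. Which spin state do we assign? All three points were treated with paired spins, as a singlet. How much of the cycle do we have on the board? Just this one step of the cycle was computed.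

Now for the shape. What happens to the bond that H3 leaves? Before the step Cu3-H3 is 1.58 Å, at the transition state 1.62 Å. What does copper do with C1 as the hydrogen moves? Before the step Cu3-C1 is 2.18 Å, at the saddle point 2.10 Å. What becomes of the alkene bond itself? Before the step C1-C4 is 1.36 Å, at the saddle point 1.43 Å. Where has the new bond got to? C1-H3 is 1.63 Å in the transition state. No bond lengths are given for the end, as too few were checked.

Now for the energies. Gas-phase electronic energy is meant, counted from the starting form. The path from our starting form passes through a saddle point 10.1 kcal/mol above the start. One starting conformer underlies the barrier. The second minimum sits 15.3 kcal/mol below the first, and from these two points we write down 25.4 kcal/mol for the reverse step. The electronic energies contain no zero-point energy, while a hydrogen moves in this step.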